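`C[Si:8](C)(C)[C@@H:7]1[CH:3]=[CH:1][CH:2]=[C:4]1c1ccco1>>C[Si:8](C)(C)[C:4]1(c2ccco2)[CH:7]=[CH:3][CH:1]=[CH:2]1`

`C[Si:8](C)(C)[C@H:7]1[CH:3]=[CH:1][CH:2]=[C:4]1c1ncco1>>C[Si:8](C)(C)[C:4]1(c2ncco2)[CH:7]=[CH:3][CH:1]=[CH:2]1`

Taken from left to right as drawn, each of the two reactions is a [1,5]-sigmatropic shift of a silyl group around a cyclopentadiene ring.

One ring atom separates the two reactions: the 2-furyl member carries a furan ring on C4, and the oxazol-2-yl member carries an oxazole ring there, with a nitrogen in place of a ring carbon and its hydrogen. On the left-hand side of each reaction stands a cyclopentadiene ring with the trimethylsilyl group on C7, a ring carbon that also bears a hydrogen, and with the furan or oxazole ring on the neighbouring carbon, C4. On the right-hand side stands a cyclopentadiene ring with the trimethylsilyl group on C4, so C4 bears the silicon and the furan or oxazole ring, and C7 bears its hydrogen alone. In both members Si8-C4 is a new bond and Si8-C7 is lost. Around the ring, C7-C3 rises to a double bond, C2-C1 rises to a double bond, C4-C2 drops to a single bond, and C1-C3 drops to a single bond. The changed group stands on C4 on both sides, directly on an atom whose bonds change. The one atom that differs within it lies further off, with one ring carbon between it and C4.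

At neither level is a structure relaxed again: reactants and products stand as optimised at B3LYP-D3(BJ)/def2-SVP; only the level changes; the reaction energies stay electronic and in the gas phase; reaction energies are ranked with their signs, the more negative being the lower, and not ranked at 1.0 kcal/mol or less apart; for both members the reaction energy is taken between the reactant and the product, each at its lowest located minimum, right-hand side less left-hand side.

The 2-furyl member has a reaction energy of 7.5 kcal/mol at B3LYP-D3(BJ)/def2-SVP, the oxazol-2-yl member one of 7.3 kcal/mol; the two differ by 0.2 kcal/mol: too close to call.

For the reaction energy at ωB97M-V/def2-TZVP the calculation returns 5.3 kcal/mol for the 2-furyl member and 4.2 kcal/mol for the oxazol-2-yl member; the difference comes to 1.1 kcal/mol, and the lower value belongs to the oxazol-2-yl member.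

The difference, the oxazol-2-yl member's reaction energy less the 2-furyl member's, is itself a reaction energy: that of a formal exchange, the oxazol-2-yl member's reaction run forwards and the 2-furyl member's run backwards.

Between B3LYP-D3(BJ)/def2-SVP and ωB97M-V/def2-TZVP the shifts in reaction energy are -2.2 kcal/mol for the 2-furyl member, -3.1 kcal/mol for the oxazol-2-yl member; the difference between the two changes by 0.9 kcal/mol, from -0.2 kcal/mol to -1.1 kcal/mol.

For 132 counted pairs from 107 reactions of the class, the median shift of a reaction energy is 0.9 kcal/mol in size, the median change of a difference 0.9 kcal/mol; eight in ten differences change by 1.6 kcal/mol or less; 112 pairs can be ranked at B3LYP-D3(BJ)/def2-SVP, and at ωB97M-V/def2-TZVP the ranking is unchanged in 106, reversed in none and lost, as too close, in 6; this pair is one of the pairs counted for the class.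

If a pair is a new one of this class, estimate the difference at ωB97M-V/def2-TZVP by the one at B3LYP-D3(BJ)/def2-SVP; eight times out of ten the two lie within 1.6 kcal/mol; the ranking is kept in 106 of 112 ranked pairs; in this class one reaction energy alone shifts no more than a difference changes: 0.9 kcal/mol against 0.9 kcal/mol in the median; what is measured is the change of level, not the error of either level.

For this pair the rule is off by 0.9 kcal/mol, a miss within the 1.6 kcal/mol that covers eight pairs in ten; the call is too close at B3LYP-D3(BJ)/def2-SVP; at ωB97M-V/def2-TZVP the lower reaction energy belongs to the oxazol-2-yl member.

How often such an estimate holds was counted on some computed cases of the class; for further cases it may hold less often.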